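The forecaster thought at once of a hydrogen handed round a ring of six atoms. The starting material is `[CH3:2][C@H:3]1C[C@H:7]1[C:9]#[N:1]`, a cyclopropane with a methyl group on C3 and a cyano group on the neighbouring ring carbon C7. The product is the open chain `[CH2:2]=[CH:3]C[CH:7]=[C:9]=[NH:1]`. Reading the two drawings side by side, H2 leaves the methyl carbon C2 and ends up on the nitrogen N1. In bond terms, C2-H2 breaks and N1-H2 forms. The ring bond C3-C7 breaks, and that opens the cyclopropane. C2-C3 rises to a double bond. C7-C9 rises to a double bond as well, while C9-N1 drops to a double bond, so the cyano group becomes a cumulated unit that carries the new N-H bond.

On the barrier the forecaster reasoned from two opposing effects. It expected the bent, weak ring bond to be cheap to break, which should make the climb easier than in an open chain. Against that, the forecaster argued that the nitrogen of a cyano group would be a poor place to put a hydrogen. It also reasoned that the cumulated product should be less stable than the nitrile, and that an ordinary methyl group would give up its hydrogen reluctantly. The forecaster held that the reach of the methyl hydrogen across to nitrogen would cost something too.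

On geometry, the forecaster pictured H2 roughly midway between C2 and N1. It reasoned that transfer to a poor acceptor would wait until the ring bond had begun to open. It expected C3-C7 to be considerably stretched but still short of its final separation. The forecaster concluded that the transition state would be central.

Now to what the calculation gives, starting with the geometry. It finds that the path runs in one stage. The two bonds that break start from C2-H2 measuring 1.10 Å at the reactant end of the path and C3-C7 measuring 1.53 Å. The saddle point shows lengths of 1.27 Å for N1-H2 and 1.48 Å for C2-H2 and 2.12 Å for C3-C7 at the transition state, with a single imaginary frequency of 1238i cm-1. As to what moves in that mode, of the stretching of the three forming and breaking bonds in the imaginary mode, C2-H2 makes up 56%, and of the stretching of the three forming and breaking bonds in the imaginary mode, C3-C7 makes up 1%.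

How far have the bonds changed at that point? A word on the bookkeeping: the bond orders are of Wiberg's kind, in the IAO basis and the charges are IAO charges, at B3LYP-D3(BJ)/def2-SVP. By the calculation, the three forming and breaking bonds have made 60% of their change in bond order on average at the transition state. The calculation also gives a synchronicity of 0.95 at the transition state.

The energies come next, and energies are given in electronic energy at ωB97M-V/def2-TZVP//B3LYP-D3(BJ)/def2-SVP in the gas phase, unless something else is named, and a barrier is counted from the minimum at the reactant end of the path. The calculation gives a barrier of 55.5 kcal/mol in electronic energy above the minimum at the reactant end of the path at ωB97M-V/def2-TZVP//B3LYP-D3(BJ)/def2-SVP in the gas phase. For the whole step it gives a reaction energy of 24.2 kcal/mol in electronic energy between the minima at the two ends of the path at ωB97M-V/def2-TZVP//B3LYP-D3(BJ)/def2-SVP in the gas phase.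

That leaves the guesses, one at a time. On the height of the climb, the blind forecast of 50.0 kcal/mol for the barrier in electronic energy above the minimum at the reactant end of the path at ωB97M-V/def2-TZVP//B3LYP-D3(BJ)/def2-SVP in the gas phase came out 5.5 kcal/mol too low. For the bond to the migrating hydrogen, the blind forecast of 1.38 Å for C2-H2 at the transition state came out 0.10 Å too short, which counts as a hit. For the ring bond, the forecast of 2.15 Å for C3-C7 came out 0.03 Å too long, which counts as a hit. On the position of the saddle point along the path, the blind forecast that the transition state would be central does not hold: this is a late transition state.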